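`[H]/N=[C:5](/C)[C:7](=C)/[C:9](O)=[CH:1]\N`

The bonds to make and break, C5-C1 and C7-C5, belong to the reaction `[H]/N=[C:5](/C)[C:7](=C)/[C:9](O)=[CH:1]\N>>[H]/N=[C:5](/C)[C@@H:1](N)[C:9](O)=[C:7]=C`. The steps classed with this one are steps that start from one molecule, taken from two public data sets and computed anew; they share one pattern of bonds with it: a carbon-carbon bond forms, a carbon-carbon bond breaks, a carbon-carbon single bond becomes a double bond and a carbon-carbon double bond becomes a single bond. Membership goes by the changing bonds and by which of them share an atom, not by what else the molecule bears; the largest member has 10 non-hydrogen atoms.

The reactant is an open-chain molecule whose carbon backbone runs C5, C7, C9, C1. C5 is an imine carbon: it carries the imine nitrogen with its hydrogen, a methyl group and the bond to C7. C7 is bonded to C5 and C9 and bears a terminal methylene group through a double bond. C9 carries a hydroxyl group and stands in a double bond to C1. C1 bears one hydrogen and an amino group. The double bond between C9 and C1 is that of an enol on the C9 side and of an enamine on the C1 side. In the step, C7-C5 breaks and C5-C1 forms, so the carbon bearing the imine nitrogen and the methyl group ends up on C1. C9-C7 rises to a double bond and C9-C1 drops to a single bond. At the saddle point the reacting atoms C5, C1, C9 and C7 form a ring of four atoms. The product is an allene with its hydroxyl group on C9: C7 now carries two double bonds, one to C9 and one to the methylene carbon. C1 now bears hydrogen, the amino group, C5 and C9, and is a stereocentre.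

One level throughout, B3LYP-D3(BJ)/def2-SVP, geometries and harmonic frequencies included; 298.15 K, an ideal gas at 1 atm; in this class one molecule passes through the saddle point; each barrier is taken from the minimum at the reactant end of the path. A free energy of activation holds more than the electronic barrier: the changes in zero-point energy and thermal enthalpy, and the entropy change times minus the temperature. This step's barrier is 82.9 kcal/mol in electronic energy and 79.6 kcal/mol in free energy: a correction of -3.3 kcal/mol. In the 812 steps counted for this class the median correction is -2.1 kcal/mol, four in five from -3.8 kcal/mol to -0.1 kcal/mol; this step's correction lies inside that range. An estimate for a further step of the class: its electronic barrier with 2.1 kcal/mol taken off, give or take 2.0 kcal/mol; at least four counted steps in five bear that out. What the median correction gives here, 80.8 kcal/mol, misses the computed 79.6 kcal/mol by 1.2 kcal/mol: inside the margin.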